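Problem. Two small molecules, `C=C(C)N` and `NNO`, add to give a single product: `C[C:8](N)=[CH2:5].N[NH:4][OH:6]>>C[C:8](N)([CH3:5])[N@@H+:4](N)[O-:6]`. How high is the barrier, and what are the lengths of C8-N4, C5-H6 and O6-H6 at the transition state? The answer is wanted in the following convention. The saddle point and the energies are the RGD1 data set's: electronic energies at B3LYP-D3/TZVP in the gas phase, each side as the set optimised it, each molecule on its own. The set assigned the saddle point to this reaction with a trained classifier and reports no path followed from it at a DFT level. Bond orders (Wiberg, IAO basis) and IAO charges are ours, at B3LYP-D3(BJ)/def2-SVP on the set's geometries.

Solution. Begin with the drawn structures. In the reactants C8 carries a methyl group and an amino group and is doubly bonded to C5, a methylene end. N4 carries an amino group, a hydrogen and O6, and O6 carries H6. In the product N4 is bonded to C8, the former H6 sits on C5, and O6 has a formal negative charge next to a positive N4. So C8-N4 forms, C5-H6 forms, O6-H6 breaks, and C8-C5 drops to a single bond. The reacting atoms N4, O6, H6, C5 and C8 form a ring of five atoms at the transition state.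

What would one expect from the structures alone? The forecaster reasoned that the amino group on C8 pushes electron density onto C5, so that C5 should take up H6 readily. It reasoned that C8 could carry positive charge, and it expected this matched polarity to bring the barrier below that of a plain alkene. The forecaster thought that attraction between the amino groups should help as well, while the loss of the amino group's conjugation with the double bond would work against it. With such a polarised alkene it expected a long C8-N4 and a stretched O6-H6.

For the height of the climb, the calculation finds a barrier of 10.3 kcal/mol above the separate reactants. The blind forecast of 19.0 kcal/mol for the barrier lies 8.7 kcal/mol over the calculated value. The addition comes with a reaction energy of -10.6 kcal/mol. The way back has a 20.8 kcal/mol reverse barrier above the product.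

Now the geometry. The optimised saddle point shows lengths of 2.31 Å for C8-N4 and 1.27 Å for C5-H6 and 1.36 Å for O6-H6 at the transition state. On the new bond to nitrogen, the forecast of 2.25 Å for C8-N4 is 0.06 Å shorter than the calculated value and counts as a hit. As for the hydrogen leaving oxygen: the forecast of 1.22 Å for O6-H6 is 0.14 Å shorter than the calculated value and counts as a hit. How far has each bond come there? C8-N4 has made 29% of its change in bond order, and O6-H6 has made 63% of its change in bond order. O6-H6 and C5-H6 are about equally far along at the transition state.

Answer: a barrier of 10.3 kcal/mol above the separate reactants at B3LYP-D3/TZVP; C8-N4 at 2.31 Å and C5-H6 at 1.27 Å and O6-H6 at 1.36 Å at the transition state. A second calculation, at the more reliable ωB97M-V/def2-TZVP//B3LYP-D3(BJ)/def2-SVP and with each molecule at its lowest located minimum, gives this step a forward barrier of 19.1 kcal/mol.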